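Student: What can I read off this step from its structures, and what does a calculation add about its reaction energy?

Tutor: Let us begin with the drawing, labels and all: `[Cl:4][C:5][Cl:2].CCC(=O)[C:3]#[C:6]CC>>CCC(=O)[C:3]1=[C:6](CC)[C@@:5]1([Cl:4])[Cl:2]`. The step drawn here, read from left to right, is an addition of a singlet carbene to an alkyne (a cyclopropene forms). The left side holds two separate molecules. One is `[Cl:4][C:5][Cl:2]`, a lone carbon, C5, with two chlorine atoms on it, Cl2 and Cl4. The other is `CC[C:6]#[C:3]C(=O)CC`, an open chain whose triple bond runs between C3 and C6. C3 bears a carbonyl group, the carbon of a ketone, and that carbon also holds an ethyl group. C6 bears an ethyl group directly. The right side holds one molecule, `CCC(=O)[C:3]1=[C:6](CC)[C:5]1([Cl:4])[Cl:2]`, with a three-membered ring in it. Two bonds are new on this side, C5-C6 and C5-C3, and both start from the carbon that came with the chlorine atoms. No bond between atoms of the left side is gone altogether. What the drawing changes between C3 and C6 is the bond itself: triple on the left, double on the right. C5, with two neighbours on the left, has four on the right. Every atom of the left side is found in the right side's one molecule.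

The class is one in which two molecules become one; geometries, harmonic frequencies and energies are all computed at B3LYP-D3(BJ)/def2-SVP in the gas phase; a reaction energy here is the product side's energy less the reactant side's, taken between the separate, relaxed molecules of the two sides; free energies are for ideal gases at 298.15 K, each species at 1 atm. The correction of this step is +15.9 kcal/mol: its reaction energy is -74.0 kcal/mol in electronic energy and -58.1 kcal/mol in free energy. By itself the entropy term is +13.2 kcal/mol: of two molecules' translation and rotation only one molecule's is left in the product; beside the entropy term stands +2.7 kcal/mol of zero-point energy and thermal enthalpy. For the 22,021 computed steps of whatever class in which two molecules become one, the largest with 28 non-hydrogen atoms, the median of the corrections is +18.1 kcal/mol and four in five fall between +16.1 kcal/mol and +19.7 kcal/mol; so a step of no known class is estimated by its electronic reaction energy plus 18.1 kcal/mol, with 2.0 kcal/mol as the margin. That count is mostly of cycloadditions, though, and a whole class of any kind can lie outside its margin, often at about 15 kcal/mol. The 239 steps counted for this class have their median correction at +16.0 kcal/mol, and four in five of the corrections lie between +15.2 kcal/mol and +16.9 kcal/mol; this step lies inside that range. To estimate the reaction energy in free energy of a further step of this class, add 16.0 kcal/mol to its electronic reaction energy and allow 0.9 kcal/mol (how far that range reaches from its median); a margin here is on the correction alone, not on the reaction energy's own accuracy. Worked on this step, the rule by the count of molecules gives -55.9 kcal/mol; computed: -58.1 kcal/mol; 2.2 kcal/mol apart, outside the count's margin of 2.0 kcal/mol. With the class known, -74.0 kcal/mol plus 16.0 kcal/mol comes to -58.0 kcal/mol, which leaves 0.1 kcal/mol to the computed -58.1 kcal/mol, inside the class's margin of 0.9 kcal/mol; of the two the class's rule lands nearer.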